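`C1COC(/[CH:7]=[S+:6]/[O-:8])O1.C[C:4]#[C:3]Br`

The carbon C7 of `C1COC(/[CH:7]=[S+:6]/[O-:8])O1` carries one hydrogen and a dioxolanyl group, a saturated five-membered ring of three carbons and two oxygens, attached through the ring carbon that stands between its two oxygens. C7 is doubly bonded to S6, which bears a formal positive charge, and S6 is singly bonded to O8, which bears a formal negative charge. As drawn, the dioxolanyl group stands trans to O8 across the C7-S6 double bond. The chain of three atoms C7, S6 and O8 thus has a carbon at one end and an oxygen at the other. The partner, `C[C:4]#[C:3]Br`, is a bromoalkyne with a triple bond between C3 and C4: C3 bears the bromine and C4 bears the methyl group, and neither carbon bears a hydrogen.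

The two ends of the chain add across the triple bond in a single step. C7-C3 forms and O8-C4 forms. C7-S6 drops to a single bond, and the triple bond C3-C4 becomes a double bond. S6 stays bonded to O8, and the two formal charges are gone in the neutral product.

That product, `C[C:4]1=[C:3](Br)[C@@H:7](C2OCCO2)[S:6][O:8]1`, contains a five-membered ring, which runs O8, S6, C7, C3, C4 and back to O8. The bromine remains on C3 and the methyl group on C4, so both stand on the double bond of the new ring. C3 is joined to C7, and C4 is joined to O8. C7 is now a saturated ring carbon and a stereocentre, bonded to S6, C3, its hydrogen and the dioxolanyl group, which comes through the step with its own ring intact.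

For this reaction's class there is a card, counted over 39 reactions that we computed ourselves; as drawn, each is a 1,3-dipolar cycloaddition of a sulfine (a thiocarbonyl oxide) to an alkyne, and each has a path that joins its two ends; all of them pair a thiocarbonyl S-oxide with an internal alkyne, and vary in the group trans to the oxygen on the thiocarbonyl S-oxide's hydrogen-bearing carbon and in the group on the triple bond across from the methyl group. At ωB97M-V/def2-TZVP//B3LYP-D3(BJ)/def2-SVP in the gas phase, all energies are electronic; a barrier counts from the separated molecules. The card's barriers have a median of 21.2 kcal/mol; eight of ten lie between 17.9 kcal/mol and 24.1 kcal/mol. The card's test on itself: each member is left out in turn and given the median of the others; the mean absolute error is 2.0 kcal/mol, and 49% of the estimates lie within two kcal/mol. This reaction's own estimate, made without it, is 21.3 kcal/mol. Computed for this reaction itself, the barrier is 20.4 kcal/mol. Among the card's barriers this one lies inside the span that holds eight of ten. The estimate missed by 0.9 kcal/mol, too high; that is smaller than the card's mean error of 2.0 kcal/mol. At the saddle point, for C7-C3 the card's middle eight tenths run from 2.16 Å to 2.31 Å, the card's estimate is 2.28 Å, the calculated length 2.25 Å; for O8-C4 the card's middle eight tenths run from 2.09 Å to 2.28 Å, the card's estimate is 2.20 Å, the calculated length 2.23 Å. As judged by how far its bonds have changed, the saddle point is early.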